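`CC(C)[N:8]=[N+:9]=[N-:2].CC/[CH:5]=[CH:4]/C=O`

The aldehyde group sits on C4. The ethyl group sits on C5, and C4 and C5 share the double bond. The isopropyl group sits on N8. N9 is the middle nitrogen of the azide, with a formal positive charge. N2 is its bare end, with a formal negative charge.

I write the step down as drawn: `CC(C)[N:8]=[N+:9]=[N-:2].CC/[CH:5]=[CH:4]/C=O>>CC[C@@H:5]1[N:8](C(C)C)[N:9]=[N:2][C@H:4]1C=O`.

As drawn, from left to right, this step is a 1,3-dipolar cycloaddition of an azide to an alkene.

I read the changes off the drawing. N8 must bond to C5, and N2 must bond to C4. So two bonds form and a ring of five atoms closes. C5-C4 drops to a single bond, and so does N8-N9. The transition state in question has a ring of five atoms, with the aldehyde carbonyl s-cis to the reacting C5-C4 double bond.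

I take the blind forecast next. The forecaster reasoned that azide additions to electron-poor alkenes would be slow thermally. It reasoned that two pi bonds would become two sigma bonds, so the step should release energy. The forecaster argued that the azide would lose stabilisation, and it thought that the new ring and the broken conjugation of the aldehyde with the alkene would cost something too. It judged that these costs would trim the release.

Now I need a convention: here the level is ωB97M-V/def2-TZVP//B3LYP-D3(BJ)/def2-SVP in the gas phase, energies are told in electronic energy and a barrier is measured from the separated molecules, save where something else is named.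

The bare electronic energy comes first. The calculation finds a 15.0 kcal/mol barrier at ωB97M-V/def2-TZVP//B3LYP-D3(BJ)/def2-SVP in the gas phase, in electronic energy, above the separated molecules.

The blind forecast of 21.0 kcal/mol for the barrier in electronic energy above the separated molecules at ωB97M-V/def2-TZVP//B3LYP-D3(BJ)/def2-SVP in the gas phase proved 6.0 kcal/mol too high.

I move on to the other kinds of energy. Zero-point energy is the vibrational energy that a molecule keeps even at absolute zero. With that term in, I reach a 16.3 kcal/mol barrier at ωB97M-V/def2-TZVP//B3LYP-D3(BJ)/def2-SVP in the gas phase, in electronic energy with zero-point energy, above the separated molecules. Enthalpy is next, and I write down a 15.8 kcal/mol barrier at ωB97M-V/def2-TZVP//B3LYP-D3(BJ)/def2-SVP in the gas phase, in enthalpy, above the separated molecules. Free energy brings me to a 29.7 kcal/mol barrier at ωB97M-V/def2-TZVP//B3LYP-D3(BJ)/def2-SVP in the gas phase, in free energy (harmonic, 1 atm), above the separated molecules. The treatment of the low modes is the next switch, and it gives a 30.1 kcal/mol barrier at ωB97M-V/def2-TZVP//B3LYP-D3(BJ)/def2-SVP in the gas phase, in free energy (low modes after Grimme, 1 atm), above the separated molecules. The standard state is the other switch, and it gives a 27.8 kcal/mol barrier at ωB97M-V/def2-TZVP//B3LYP-D3(BJ)/def2-SVP in the gas phase, in free energy (harmonic, 1 M), above the separated molecules. With both switches thrown, I have a 28.2 kcal/mol barrier at ωB97M-V/def2-TZVP//B3LYP-D3(BJ)/def2-SVP in the gas phase, in free energy (low modes after Grimme, 1 M), above the separated molecules.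

Now the zero of the count. Everything so far started from the separated molecules. The two partners can also sit in a complex, and that minimum is a start of its own. From there I read an 18.2 kcal/mol barrier at ωB97M-V/def2-TZVP//B3LYP-D3(BJ)/def2-SVP in the gas phase, in electronic energy, above the complex of the two partners. For the free energy I settled on, the same start carries a 20.5 kcal/mol barrier at ωB97M-V/def2-TZVP//B3LYP-D3(BJ)/def2-SVP in the gas phase, in free energy (low modes after Grimme, 1 M), above the complex of the two partners.

That leaves the place where the step leads.

I note a reaction energy of -17.8 kcal/mol at B3LYP-D3(BJ)/def2-SVP in the gas phase, in electronic energy, between the minima at the two ends of the path.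

I also note a reaction energy of -23.9 kcal/mol at ωB97M-V/def2-TZVP//B3LYP-D3(BJ)/def2-SVP in the gas phase, in electronic energy, between the minima at the two ends of the path.

The step has a reaction energy of -27.0 kcal/mol at ωB97M-V/def2-TZVP//B3LYP-D3(BJ)/def2-SVP in the gas phase, in electronic energy, between the separate, relaxed molecules of the two sides.

The blind forecast of -23.0 kcal/mol for the reaction energy in electronic energy between the separate, relaxed molecules of the two sides at ωB97M-V/def2-TZVP//B3LYP-D3(BJ)/def2-SVP in the gas phase proved 4.0 kcal/mol too high.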